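Start with the groups on and next to the reacting atoms, as drawn in this reaction: `C[C@@H:3](C1OCCO1)[C:9](=O)[CH:4]=[N+:6]=[N-:7]>>C[C@@H:3](C1OCCO1)[CH:4]=[C:9]=O.[N:6]#[N:7]`. The step drawn here, read from left to right, is a Wolff rearrangement.

What do you see in the reactant, `C[C@H:3]([C:9](=O)[CH:4]=[N+:6]=[N-:7])C1OCCO1`? C9 is a carbonyl carbon, doubly bonded to its oxygen, and it stands between two further carbons, C3 and C4. C4 bears one hydrogen and the diazo group: N6 carries the formal plus charge, N7 the formal minus charge, and both C4-N6 and N6-N7 are drawn as double bonds. C3, on the other side of the carbonyl, bears one hydrogen, a methyl group and a dioxolane ring, and it is a stereocentre. And the ring itself? It has five members, two of them oxygen atoms, and the carbon between those oxygens is the one attached to the chain. None of its bonds stands among those that change.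

Which bonds do change, then? Two bonds break, C3-C9 and C4-N6, and one forms, C3-C4. C3 keeps its hydrogen, its methyl group and its ring and exchanges its partner C9 for C4; the drawing puts C4 in the place that C9 held at the stereocentre. N6-N7 becomes the triple bond of dinitrogen, `N#N`, a molecule of its own. And the organic product, `C[C@H:3]([CH:4]=[C:9]=O)C1OCCO1`? It is a ketene: C9-C4 rises to a double bond, C9 now bears two double bonds, one to its oxygen and one to C4, and C4 bears its hydrogen and C3.

In this class one molecule passes through the saddle point; level, geometries and harmonic frequencies: B3LYP-D3(BJ)/def2-SVP, gas phase; both barriers count from the reactant at its lowest located minimum. Vibrations keep half a quantum each even at absolute zero: the zero-point energy; its change on the way to the saddle point goes into the barrier. The barrier goes from 43.2 kcal/mol in electronic energy to 39.4 kcal/mol with zero-point energy: by -3.8 kcal/mol. In the 104 reactions counted for this class the median correction is -3.6 kcal/mol, four in five from -3.9 kcal/mol to -3.3 kcal/mol. Taking 3.6 kcal/mol off the electronic barrier of each of these reactions gave the one with zero-point energy to within 0.3 kcal/mol in at least four cases in five: the margin to keep. What the median correction gives here, 39.6 kcal/mol, misses the computed 39.4 kcal/mol by 0.2 kcal/mol: inside the margin. With the geometries unchanged, a better level, ωB97M-V/def2-TZVP, gives this step an electronic barrier of 31.6 kcal/mol.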